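On the left of `COC(=O)[C:4]1=[C:3](c2ncco2)[C@@H:7]2O[C@H:6]1[CH:1]=[CH:5]2>>COC(=O)[c:4]1[c:3](-c2ncco2)[cH:7]o[cH:6]1.[CH:5]#[CH:1]`, the ester group sits on C4 and the oxazolyl group on C3, and these two carbons share a double bond. C4 is joined to the bridgehead carbon C6, and C3 is joined to the bridgehead carbon C7. Each bridgehead carries one hydrogen, and a single oxygen links the two of them. The remaining bridge is the alkene of C1 and C5, and those two carbons carry hydrogens and no other group. The bonds that must break are C7-C5 and C6-C1, and both lie on that bare bridge. Neither substituted carbon loses a bond. The five-membered furan ring of the product keeps both groups, and the two bare carbons leave as acetylene.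

The step drawn here, read from left to right, is a retro-Diels-Alder loss of an alkyne from a 7-oxanorbornadiene to a furan.

From these structures, the forecaster pictured C7-C5 and C6-C1 breaking in concert. The forecaster reasoned that the ester and oxazolyl groups would keep their conjugation throughout. The forecaster argued that bare acetylene would have no substituent to help it leave, so the saddle point should be hard to reach. For the overall balance, the forecaster reasoned that two carbon-carbon single bonds would be lost for two extra pi bonds, and it judged that the new furan ring would pay back part of that cost. It expected the fragmentation to cost energy overall.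

Before any figure, note that barriers are counted from the reactant at its lowest located minimum; unless something else is named they are given in electronic energy, in the gas phase, at ωB97M-V/def2-TZVP//B3LYP-D3(BJ)/def2-SVP. For this loss of acetylene the calculation finds a 42.6 kcal/mol barrier in electronic energy above the reactant at its lowest located minimum at ωB97M-V/def2-TZVP//B3LYP-D3(BJ)/def2-SVP in the gas phase. The blind forecast of 35.0 kcal/mol for the barrier in electronic energy above the reactant at its lowest located minimum at ωB97M-V/def2-TZVP//B3LYP-D3(BJ)/def2-SVP in the gas phase lies 7.6 kcal/mol under the calculated value.

The minimum at the reactant end of the path is a second starting point, and from there the step shows a 42.6 kcal/mol barrier in electronic energy above the minimum at the reactant end of the path at ωB97M-V/def2-TZVP//B3LYP-D3(BJ)/def2-SVP in the gas phase.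

Next come the same geometries at other levels. The barrier in electronic energy above the reactant at its lowest located minimum in the gas phase, always with the saddle point and the minima on both sides as optimised at B3LYP-D3(BJ)/def2-SVP, comes to 39.0 kcal/mol at B3LYP-D3(BJ)/def2-SVP, 39.6 kcal/mol at M06-2X/6-311+G(d,p), 44.8 kcal/mol at ωB97X-D/def2-SVP and 42.6 kcal/mol at ωB97M-V/def2-TZVP. Two shifts against the geometry's own level belong beside that row. Set against B3LYP-D3(BJ)/def2-SVP, M06-2X/6-311+G(d,p)//B3LYP-D3(BJ)/def2-SVP moves the barrier, counted from the reactant at its lowest located minimum, by 0.6 kcal/mol, which counts as about the same, both in electronic energy in the gas phase. Set against B3LYP-D3(BJ)/def2-SVP, ωB97X-D/def2-SVP//B3LYP-D3(BJ)/def2-SVP raises the barrier, counted from the reactant at its lowest located minimum, by 5.8 kcal/mol, both in electronic energy in the gas phase.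

That leaves where the step leads. The path ends with a 14.5 kcal/mol reaction energy in electronic energy between the minima at the two ends of the path at ωB97M-V/def2-TZVP//B3LYP-D3(BJ)/def2-SVP in the gas phase. The same two ends show a 12.9 kcal/mol reaction energy in electronic energy between the minima at the two ends of the path at B3LYP-D3(BJ)/def2-SVP in the gas phase. The free products bring an 18.9 kcal/mol reaction energy in electronic energy between the separate, relaxed molecules of the two sides at ωB97M-V/def2-TZVP//B3LYP-D3(BJ)/def2-SVP in the gas phase. The blind forecast of 10.0 kcal/mol for the reaction energy in electronic energy between the separate, relaxed molecules of the two sides at ωB97M-V/def2-TZVP//B3LYP-D3(BJ)/def2-SVP in the gas phase lies 8.9 kcal/mol under the calculated value.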